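`F[C:8]([CH:7]=[CH2:4])=[CH2:3].COC(=O)[C:5](SC)=[CH2:9]`

Two new carbon-carbon bonds have to be made here: C4-C5 forms and C3-C9 forms. No bond breaks outright. In the drawn structures C4-C7 drops to a single bond, C8-C3 drops to a single bond, C5-C9 drops to a single bond, and C7-C8 rises to a double bond.

The diene is `[CH2:4]=[CH:7][C:8](=[CH2:3])F`, with fluorine on C8 and methylene ends at C3 and C4. Its partner is the alkene `[CH2:9]=[C:5](SC)C(=O)OC`, where C5 carries both the methylthio group and the methyl ester, and C9 is a plain methylene end. The product `COC(=O)[C@@:5]1(SC)[CH2:4][CH:7]=[C:8](F)[CH2:3][CH2:9]1` is a cyclohexene with the fluorine on the ring double bond and a fully substituted C5 across the ring.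

At the saddle point the reacting atoms form a ring of six, the diene is s-cis, and the approach is exo. All structures were optimised at B3LYP-D3(BJ)/def2-SVP; each further level is a single point on them.

How high is the climb from the two free molecules, and how much does that answer depend on the level named beside it? A convention comes in before any energy: what follows is electronic energy at B3LYP-D3(BJ)/def2-SVP in the gas phase wherever nothing else is named, with each barrier counted from the separated molecules.

For the climb itself the calculation finds a barrier in electronic energy above the separated molecules at B3LYP-D3(BJ)/def2-SVP in the gas phase that comes to 11.7 kcal/mol. On the far side of the step stands a reaction energy of -46.5 kcal/mol in electronic energy between the separate, relaxed molecules of the two sides at B3LYP-D3(BJ)/def2-SVP in the gas phase.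

What does the same basis set give with the dispersion term left off? The answer is a barrier in electronic energy above the separated molecules at B3LYP/def2-SVP//B3LYP-D3(BJ)/def2-SVP in the gas phase that comes to 22.3 kcal/mol. Set against the starting level, going from B3LYP-D3(BJ)/def2-SVP to B3LYP/def2-SVP//B3LYP-D3(BJ)/def2-SVP, in electronic energy in the gas phase, raises the barrier, counted from the separated molecules, by 10.6 kcal/mol. The ring closure then comes with a reaction energy of -36.4 kcal/mol in electronic energy between the separate, relaxed molecules of the two sides at B3LYP/def2-SVP//B3LYP-D3(BJ)/def2-SVP in the gas phase.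

Next in line is the second basis set, which yields a barrier in electronic energy above the separated molecules at B3LYP-D3(BJ)/def2-TZVP//B3LYP-D3(BJ)/def2-SVP in the gas phase that comes to 16.7 kcal/mol. Here going from B3LYP-D3(BJ)/def2-SVP to B3LYP-D3(BJ)/def2-TZVP//B3LYP-D3(BJ)/def2-SVP, in electronic energy in the gas phase, raises the barrier, counted from the separated molecules, by 5.0 kcal/mol. Its companion number is a reaction energy of -37.9 kcal/mol in electronic energy between the separate, relaxed molecules of the two sides at B3LYP-D3(BJ)/def2-TZVP//B3LYP-D3(BJ)/def2-SVP in the gas phase.

The remaining level has a barrier in electronic energy above the separated molecules at PBE0-D3(BJ)/def2-TZVP//B3LYP-D3(BJ)/def2-SVP in the gas phase that comes to 13.9 kcal/mol. For the product side it returns a reaction energy of -49.1 kcal/mol in electronic energy between the separate, relaxed molecules of the two sides at PBE0-D3(BJ)/def2-TZVP//B3LYP-D3(BJ)/def2-SVP in the gas phase. As for the difference, going from B3LYP-D3(BJ)/def2-SVP to PBE0-D3(BJ)/def2-TZVP//B3LYP-D3(BJ)/def2-SVP, in electronic energy in the gas phase, raises the barrier, counted from the separated molecules, by 2.2 kcal/mol.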